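The opening step sets two molecules side by side, `[H]/[O+:2]=[C-:7]\C` and `C[CH:5](N)[OH:3]`, and in step 1 C7-Ha and C7-H3 form and Ha-C5 and H3-O3 break. The labelled drawings `[H]/[O+:2]=[C-:7]\C` and `C[CH:5](N)[OH:3]` show where these atoms sit. In the reactant that is drawn with formal charges, C7 carries the negative charge, a methyl group and a double bond to O2; O2 carries the positive charge and a hydrogen of its own. In the second reactant C5 is a saturated carbon with four different partners: a methyl group, an amino group, Ha and the hydroxyl oxygen O3, which in turn bears H3. Ha and H3 stand on neighbouring atoms of one molecule, one on carbon and one on oxygen, and C7 is the atom to which both are bonded on the product side. Two bonds form and two break, and all four are bonds to hydrogen.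

What does that leave behind? The product side consists of `C[C:5](N)=[O:3]` and `CCO`, an amide and an alcohol. In `C[CH2:7][OH:2]` C7 is a saturated carbon with single bonds to its methyl group, to O2, to the former H3 and to Ha, and the drawing shows no formal charge. In `C[C:5](N)=[O:3]` C5 bears its methyl group and its amino group, and its third partner is O3, which bears no hydrogen. Between the two sides C7-O2 drops to a single bond and C5-O3 rises to a double bond. The two hydrogens have changed molecule, and neither heavy-atom skeleton has gained or lost a carbon, nitrogen or oxygen atom.

The saddle point is the third picture. Five of the six atoms whose bonds change form a ring there, C7, Ha, C5, O3 and H3, and O2 stands outside it. How far has each of the four bonds to hydrogen come in this picture? The optimised structure has lengths of 1.71 Å for C7-Ha and 1.38 Å for C7-H3 and 1.21 Å for Ha-C5 and 1.22 Å for H3-O3 at the saddle point of step 1. For the bond orders, bond orders are Wiberg bond orders in the IAO basis and charges are IAO charges, at B3LYP-D3(BJ)/def2-SVP on the data set's geometries. The two forming bonds appear as C7-Ha with a bond order of 0.23 at the saddle point of step 1 and C7-H3 with a bond order of 0.48. The two breaking bonds appear as Ha-C5 with a bond order of 0.67 and H3-O3 with a bond order of 0.42. And the two carbon-oxygen bonds, which change their order? The calculation finds C7-O2 with a bond order of 1.33 and C5-O3 with a bond order of 1.15.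

Which of several like atoms carries a label into the next step is our convention, no finding; otherwise an atom keeps its label throughout. The second step has the amide `C[C:5](N)=[O:3]` and the alcohol `C[CH2:7][OH:2]` as its reactants, and in step 2 C7-C5 and Ha-O3 form and C7-Ha breaks. In the alcohol C7 bears Ha, the former H3, a methyl group and the hydroxyl oxygen O2. In the amide C5 is the carbonyl carbon and O3 the carbonyl oxygen. A carbon-hydrogen bond of one reactant is set against the carbon-oxygen double bond of the other: the carbon end is bonded to C5 in the product, the hydrogen end to O3. Two bonds form and one breaks, and C5-O3 drops to a single bond. At the saddle point the reacting atoms C7, Ha, O3 and C5 form a ring of four atoms. How far apart are they there? The computed geometry shows lengths of 2.36 Å for C7-C5 and 1.14 Å for Ha-O3 and 1.63 Å for C7-Ha at the saddle point of step 2. In bond orders, the forming bonds stand as C7-C5 with a bond order of 0.22 and Ha-O3 with a bond order of 0.46. The breaking bond appears as C7-Ha with a bond order of 0.26, and the carbonyl bond as C5-O3 with a bond order of 1.12.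

The product is one molecule, `C[C@H](O)[C@](C)(N)O`, with labels `C[C@H:7]([OH:2])[C@:5](C)(N)[OH:3]`. C7 and C5 are neighbours in it. C7 bears a methyl group, the former H3 and the hydroxyl oxygen O2; C5 bears a methyl group, the amino group and the hydroxyl oxygen O3, on which Ha sits. Each of the two carbons has four different partners, and the drawing fixes the arrangement at both. Is there a further saddle point between these two sides that gives a different arrangement at C7 and C5? From the first structure to the last, by the labels: C7-H3, C7-C5 and Ha-O3 are there at the end and were not at the start; Ha-C5 and H3-O3 were there at the start and are not at the end; C7-Ha forms and breaks again on the way.

How high do the two saddle points stand? A barrier counts from the side before its step, each molecule optimised on its own, and stands, like every energy here, at B3LYP-D3/TZVP in the gas phase; all are electronic energies, without zero-point or thermal corrections. From the RGD1 data set come the energies, at B3LYP-D3/TZVP; from us the bond orders and charges, at B3LYP-D3(BJ)/def2-SVP on its geometries; the set tied each saddle point to its reaction by a trained classifier and reports no path followed from any of them at a DFT level. Each step is an entry of its own in the data set; we have joined them: one entry's product side is the next entry's reactant side, and its energies in the two entries agree within 0.05 kcal/mol. Whether a molecule would take this road, the numbers do not say. Step by step, in kcal/mol from the starting molecules, a minus sign for below: barrier 11.8, saddle point 11.8, products -69.5; barrier 77.4, saddle point 7.9, product -64.7. On the barriers: the largest barrier, 77.4 kcal/mol, is step 2's, and no rise to a later saddle point is larger: judged by electronic energy, step 2 is the slowest step of this chain. The highest point of this chain, the saddle point of step 1, does not belong to its slowest step: the largest barrier is step 2's. For the second step, the saddle point of step 2 lies 7.9 kcal/mol above the starting molecules: the products of step 1 lie 69.5 kcal/mol below the starting molecules, and step 2's barrier of 77.4 kcal/mol comes on top of that. At its close, this chain ends 64.7 kcal/mol below the starting molecules. As to the top, the saddle point of step 1, 11.8 kcal/mol above the starting molecules, is the highest point of this chain.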